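The reactant end of the path holds two partners with every bond still as drawn: `C[C:5]#[N+:8][CH2-:2].COC(=O)C[C:4](C)=[CH2:1]>>COC(=O)C[C@@:4]1(C)[C:5](C)=[N:8][CH2:2][CH2:1]1`.

As drawn, from left to right, this step is a 1,3-dipolar cycloaddition of a nitrile ylide to an alkene.

In `[CH2-:2][N+:8]#[C:5]C` a chain of three atoms runs from C5 through N8 to C2. C5 carries a methyl group, N8 bears the formal positive charge, and C2 is a methylene end with the formal negative charge. In `[CH2:1]=[C:4](C)CC(=O)OC` the double bond joins C4 to the terminal carbon C1, and C4 also carries a methyl group and a methylene link to the ester group. The ester group stands apart from the bonds that change in the drawing.

Two bonds form. C5, at one end of the chain, joins the substituted carbon C4, giving C5-C4; C2, at the other end, joins the terminal carbon C1, giving C2-C1. C4-C1 drops to a single bond, and C5-N8 drops from a triple to a double bond. C4 then has four carbon neighbours, and it is the one stereocentre drawn in the product. The ring of the product has five members, and its one double bond is a carbon-nitrogen bond. Read around that ring, the atoms run C4, C5, N8, C2, C1 and back to C4.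

The drawing gives the connections and stops there: it says nothing of the height of the path or of the state of the new bonds at its saddle point. Those matters belong to the calculation. For the energies, unless something else is named, an energy here is an electronic energy at B3LYP-D3(BJ)/def2-SVP in the gas phase and a barrier is counted from the complex of the two partners. For the bonds, bond orders are Wiberg bond orders in the IAO basis and charges are IAO charges.

The two atom pairs to look at are C5 with C4 and C2 with C1: at 3% of the stretch of the path in which the bonds change, the electronic energy at B3LYP-D3(BJ)/def2-SVP in the gas phase is 5.2 kcal/mol above the complex of the two partners, with C5-C4 at 2.74 Å (bond order 0.05), C2-C1 at 2.96 Å (0.05).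

Where does the transition state lie? The transition state comes at 38% of the stretch of the path in which the bonds change.

How high does it stand? The calculation gives a 9.2 kcal/mol barrier in electronic energy above the complex of the two partners at B3LYP-D3(BJ)/def2-SVP in the gas phase. Beside it stands an 11.4 kcal/mol barrier in electronic energy above the complex of the two partners at ωB97M-V/def2-TZVP//B3LYP-D3(BJ)/def2-SVP in the gas phase.

How far have the two forming bonds come at that saddle point? The two forming bonds have made 24% of their change in bond order at the transition state, on average: by that measure (under 40% early, over 60% late) it is early; where it lies on the way, in per cent of the stretch, is another measure. The path has a single stage.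

What do C5-C4 and C2-C1 look like on the product side of the transition state? At 74% of the stretch of the path in which the bonds change, the electronic energy at B3LYP-D3(BJ)/def2-SVP in the gas phase is 15.2 kcal/mol below the complex of the two partners, with C5-C4 at 2.03 Å (bond order 0.69), C2-C1 at 1.98 Å (0.80).

From the point at 74% of that stretch the energy has 48.7 kcal/mol yet to fall to the minimum at the product end of the path. For the step, the calculation has a -63.9 kcal/mol reaction energy in electronic energy between the minima at the two ends of the path at B3LYP-D3(BJ)/def2-SVP in the gas phase. On the same geometries the more reliable ωB97M-V/def2-TZVP gives this step a reaction energy of -71.7 kcal/mol.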